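For the step below, how high is the barrier at each of several levels of theory, and by how much does each differ from the level of the optimisation?

In `Fc1ccccc1[C:3]#[N+:6][S-:2].c1csc([C:5]#[CH:1])c1>>Fc1ccccc1-[c:3]1[n:6][s:2][c:5](-c2cccs2)[cH:1]1`, the nitrile carbon C3 carries a fluorophenyl ring and is triply bonded to N6, which bears the formal positive charge and carries S2, the atom with the formal negative charge. In the alkyne, C5 carries a thiophene ring, and C1 is the terminal carbon with its hydrogen. Two new bonds form: C3-C1 and S2-C5. The drawn product holds a five-membered ring of carbon, nitrogen and sulfur atoms; the fluorophenyl ring stands on the carbon bonded to nitrogen, the thiophene ring on the carbon bonded to sulfur.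

The step drawn here, read from left to right, is a 1,3-dipolar cycloaddition of a nitrile sulfide to an alkyne.

The saddle point and the minima on both sides were optimised at B3LYP-D3(BJ)/def2-SVP in the gas phase, and every other level is a single point on those structures. How high is the barrier at each level, and how far does each single point stand from the level of the optimisation?

Unless something else is named, an energy here is an electronic energy at B3LYP-D3(BJ)/def2-SVP in the gas phase, and a barrier is counted from the separated molecules. For the optimised structures themselves, the calculation finds a barrier of 7.1 kcal/mol in electronic energy above the separated molecules at B3LYP-D3(BJ)/def2-SVP in the gas phase. The first single point comes to a barrier of 14.7 kcal/mol in electronic energy above the separated molecules at B3LYP/6-31G(d)//B3LYP-D3(BJ)/def2-SVP in the gas phase. With the same basis set and the next functional, the saddle point stands at a barrier of 11.6 kcal/mol in electronic energy above the separated molecules at M06-2X/6-31G(d)//B3LYP-D3(BJ)/def2-SVP in the gas phase. The last functional, taken first on the basis set of the optimisation, yields a barrier of 11.4 kcal/mol in electronic energy above the separated molecules at ωB97X-D/def2-SVP//B3LYP-D3(BJ)/def2-SVP in the gas phase. The remaining single point, with that functional and the other basis set, comes out as a barrier of 13.4 kcal/mol in electronic energy above the separated molecules at ωB97X-D/6-311+G(d,p)//B3LYP-D3(BJ)/def2-SVP in the gas phase.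

What of the reaction energies? The level of the optimisation yields a -81.8 kcal/mol reaction energy in electronic energy between the separate, relaxed molecules of the two sides at B3LYP-D3(BJ)/def2-SVP in the gas phase. In the order used for the barriers, the first two single points yield a -73.8 kcal/mol reaction energy in electronic energy between the separate, relaxed molecules of the two sides at B3LYP/6-31G(d)//B3LYP-D3(BJ)/def2-SVP in the gas phase and a -84.1 kcal/mol reaction energy in electronic energy between the separate, relaxed molecules of the two sides at M06-2X/6-31G(d)//B3LYP-D3(BJ)/def2-SVP in the gas phase. Then come a -87.6 kcal/mol reaction energy in electronic energy between the separate, relaxed molecules of the two sides at ωB97X-D/def2-SVP//B3LYP-D3(BJ)/def2-SVP in the gas phase and a -82.7 kcal/mol reaction energy in electronic energy between the separate, relaxed molecules of the two sides at ωB97X-D/6-311+G(d,p)//B3LYP-D3(BJ)/def2-SVP in the gas phase.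

Now the shifts of the barrier, in that same order. For the first single point, going from B3LYP-D3(BJ)/def2-SVP to B3LYP/6-31G(d)//B3LYP-D3(BJ)/def2-SVP, in electronic energy in the gas phase, raises the barrier, counted from the separated molecules, by 7.6 kcal/mol. With the next functional on that basis set, going from B3LYP-D3(BJ)/def2-SVP to M06-2X/6-31G(d)//B3LYP-D3(BJ)/def2-SVP, in electronic energy in the gas phase, raises the barrier, counted from the separated molecules, by 4.5 kcal/mol. On the basis set of the optimisation, going from B3LYP-D3(BJ)/def2-SVP to ωB97X-D/def2-SVP//B3LYP-D3(BJ)/def2-SVP, in electronic energy in the gas phase, raises the barrier, counted from the separated molecules, by 4.3 kcal/mol. Finally, going from B3LYP-D3(BJ)/def2-SVP to ωB97X-D/6-311+G(d,p)//B3LYP-D3(BJ)/def2-SVP, in electronic energy in the gas phase, raises the barrier, counted from the separated molecules, by 6.2 kcal/mol.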